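The step as drawn is `C/[CH:1]=[N+:4]1\CCC(=O)[N-:7]1.C/[CH:6]=[N:9]/C>>C[C@H:1]1[N:4]2CCC(=O)[N:7]2[C@@H:6](C)[N:9]1C`.

In the first molecule, C1 carries a methyl group and a hydrogen and is double-bonded to N4, which bears the positive formal charge. N4 is bonded to N7, which bears the negative formal charge, and both stand in a five-membered ring. The carbonyl carbon of that ring is bonded to N7. In the second molecule, C6 carries a methyl group and a hydrogen, N9 carries a methyl group, and a double bond joins the two atoms.

Two bonds form, C1-N9 and N7-C6. C1-N4 drops to a single bond, and so does N9-C6.

As drawn, from left to right, this step is a 1,3-dipolar cycloaddition of an azomethine imine to an imine.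

The saddle point, which has the endo shape, and the minima on both sides were optimised at B3LYP-D3(BJ)/def2-SVP. Every other level here is a single point on those geometries. What does each change of level do to the barrier, and how high is the barrier at each level?

What follows is electronic energy at B3LYP-D3(BJ)/def2-SVP in the gas phase, with each barrier counted from the separated molecules, wherever nothing else is named.

Take the shifts one level at a time, beginning with the three levels on the other basis set. With B3LYP-D3(BJ)/def2-SVP as the reference, B3LYP/6-31G(d)//B3LYP-D3(BJ)/def2-SVP gives a barrier, counted from the separated molecules, that is 10.9 kcal/mol higher, in electronic energy in the gas phase (this shift includes the effect of dropping the dispersion correction). The second level on that basis set comes next. With B3LYP-D3(BJ)/def2-SVP as the reference, B3LYP-D3(BJ)/6-31G(d)//B3LYP-D3(BJ)/def2-SVP moves the barrier, counted from the separated molecules, by no more than 0.8 kcal/mol, in electronic energy in the gas phase: the two values count as about the same. The third level on that basis set is next in line. With B3LYP-D3(BJ)/def2-SVP as the reference, M06-2X/6-31G(d)//B3LYP-D3(BJ)/def2-SVP moves the barrier, counted from the separated molecules, by no more than 0.5 kcal/mol, in electronic energy in the gas phase: the two values count as about the same. The last level returns to the basis set of the geometry's own level. With B3LYP-D3(BJ)/def2-SVP as the reference, PBE0-D3(BJ)/def2-SVP//B3LYP-D3(BJ)/def2-SVP gives a barrier, counted from the separated molecules, that is 1.9 kcal/mol lower, in electronic energy in the gas phase.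

How high, then, does the barrier itself stand at each level? On the geometries optimised at B3LYP-D3(BJ)/def2-SVP, the saddle point's and those of the minima on both sides, the barrier in electronic energy above the separated molecules in the gas phase comes to 6.2 kcal/mol at B3LYP-D3(BJ)/def2-SVP, 17.1 kcal/mol at B3LYP/6-31G(d), 7.0 kcal/mol at B3LYP-D3(BJ)/6-31G(d), 6.7 kcal/mol at M06-2X/6-31G(d) and 4.3 kcal/mol at PBE0-D3(BJ)/def2-SVP.

What separates the two sides of the reaction, level by level? For the step as a whole, the calculation finds a reaction energy of -33.2 kcal/mol in electronic energy between the separate, relaxed molecules of the two sides at B3LYP-D3(BJ)/def2-SVP in the gas phase. Then come a reaction energy of -21.5 kcal/mol in electronic energy between the separate, relaxed molecules of the two sides at B3LYP/6-31G(d)//B3LYP-D3(BJ)/def2-SVP in the gas phase and a reaction energy of -30.1 kcal/mol in electronic energy between the separate, relaxed molecules of the two sides at B3LYP-D3(BJ)/6-31G(d)//B3LYP-D3(BJ)/def2-SVP in the gas phase. Next stands a reaction energy of -37.7 kcal/mol in electronic energy between the separate, relaxed molecules of the two sides at M06-2X/6-31G(d)//B3LYP-D3(BJ)/def2-SVP in the gas phase, and the series closes with a reaction energy of -41.6 kcal/mol in electronic energy between the separate, relaxed molecules of the two sides at PBE0-D3(BJ)/def2-SVP//B3LYP-D3(BJ)/def2-SVP in the gas phase.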